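What does this azimine step look like at its saddle point, and how far along its path does that point lie compared with its relatives?

Let us begin with the groups on the reacting atoms, as drawn in `COC(=O)[N-:2]/[N+:7](C)=[N:9]/C.C[Se][CH:1]=[CH2:6]>>COC(=O)[N:2]1[N:7](C)[N:9](C)[C@@H:1]([Se]C)[CH2:6]1`. The molecule on the left, `C/[N:9]=[N+:7](\C)[N-:2]C(=O)OC`, is a chain of three nitrogens: N2, N7 and N9. N2 carries a methoxycarbonyl group and a formal negative charge. N7, the central atom, carries a methyl group and a formal positive charge, and a double bond joins it to N9. N9 carries a methyl group of its own.

The other molecule, `[CH2:6]=[CH:1][Se]C`, is an alkene with the two carbons C1 and C6. C1 carries one hydrogen and a selenium atom that bears a methyl group. C6 is a methylene end with two hydrogens.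

The step drawn here, read from left to right, is a 1,3-dipolar cycloaddition of an azimine to an alkene.

Now take the bonds one at a time. Two new bonds form. N9-C1 joins the methyl-bearing end of the nitrogen chain to the carbon that carries selenium. N2-C6 joins the nitrogen with the methoxycarbonyl group to the methylene carbon. N9-N7 drops to a single bond, and C1-C6 drops to a single bond. N7-N2 is drawn as a single bond on both sides of the arrow.

The product, `COC(=O)[N:2]1[CH2:6][C@H:1]([Se]C)[N:9](C)[N:7]1C`, is a ring of five atoms, and going round it we meet N2, N7, N9, C1 and C6 in that order. The ring as drawn holds no double bond, and the formal charges on N2 and N7 are gone. Each group stays on its atom: the methoxycarbonyl group on N2, a methyl group on each of N7 and N9, and the selenium atom on C1. N7 and N9 are now neighbouring ring atoms with a methyl group each, and C1 is drawn as a stereocentre. C6 stands between C1 and N2 with its two hydrogens. At the saddle point the reacting atoms N2, N7, N9, C1 and C6 make up a ring of five atoms, in the exo mode.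

How far a bond has come means the share that it has made of its change in Wiberg bond order between the path's two ends; energies are electronic, at B3LYP-D3(BJ)/def2-SVP, in the gas phase, counted from the complex of the two partners. This step's barrier is 18.0 kcal/mol and its reaction energy -30.4 kcal/mol. The saddle point has N9-C1 at 2.18 Å (bond order 0.35) and N2-C6 at 2.11 Å (bond order 0.38). At the saddle point the two forming bonds have come 37% of their way on the mean; its class, 45 steps computed alike, has a median of 39%, with eight of ten from 35% to 41%: this step lies inside that span. Up to a reaction energy of -26.9 kcal/mol, their median, these steps make up the more downhill half, with saddle points at a median of 38%; the other half at 40%: in this class the bonds have come less far at the saddle points of the more downhill steps; this step is of the more downhill half. Taken class by class, 87 classes computed alike: the classes' saddle points lie at a median of 27% in the third with the most downhill median reaction energies (-107.9 kcal/mol to -31.5 kcal/mol), 39% in the middle third, 51% in the third at the uphill end (-9.5 kcal/mol to +39.7 kcal/mol); this step's class, at -26.9 kcal/mol, belongs to the middle third; for related steps textbooks know this direction, the more downhill the earlier the saddle point, as the Hammond postulate. On a next step of this step's class allow for 4 points to either side of the class's median: eight of ten or more of its steps lie within that; less far the more downhill that next step is.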